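`C[C:3](C)=[N+:8]=[N-:5].COC[C:7]#[C:6]C>>COC[C:7]1=[C:6](C)[C:3](C)(C)[N:8]=[N:5]1`

`C[C:3](C)=[N+:8]=[N-:5].CC[C:7]#[C:6]C>>CC[C:7]1=[C:6](C)[C:3](C)(C)[N:8]=[N:5]1`

The pair shown is made of two reactions of a single class: each time, from left to right as drawn, a 1,3-dipolar cycloaddition of a diazo compound to an alkyne.

The single change between the two reactions is the group on C7: the methoxymethyl member carries a methoxymethyl group there, the ethyl member an ethyl group. On the left-hand side of each reaction stand two molecules. One is the same diazo compound in both members: C3 bears two methyl groups and is double-bonded to N8, and N8 is double-bonded to the terminal N5, with a positive formal charge on N8 and a negative one on N5. The other is an alkyne with a C6-C7 triple bond, a methyl group on C6 and the varied group on C7. On the right-hand side of each reaction stands one molecule, with a ring of five atoms: C3, C6, C7, N5 and N8. Two bonds form, C3-C6 and N5-C7, and the formal charges are gone. No bond breaks; C3-N8 drops to a single bond, and C6-C7 is a double bond on the right-hand side. The varied group sits on C7, an atom whose bonds change, on both sides: on an alkyne carbon on the left, on the ring carbon bonded to N5 on the right. A methylene carbon joins it to C7 in both members; the oxygen of the methoxymethyl group lies two bonds from C7.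

What is compared throughout is the electronic reaction energy in the gas phase; the structures of reactants and products were optimised once, at B3LYP-D3(BJ)/def2-SVP, and both levels use them; reaction energies are ranked with their signs, the more negative being the lower, and not ranked at 1.0 kcal/mol or less apart; one definition serves both members: right-hand side less left-hand side, taken between the separate, relaxed molecules of the two sides.

Taken at B3LYP-D3(BJ)/def2-SVP, the reaction energy is -57.1 kcal/mol in the methoxymethyl member's case and -55.7 kcal/mol in the ethyl member's; the two differ by 1.4 kcal/mol, with the methoxymethyl member the lower.

For the reaction energy at B3LYP-D3(BJ)/def2-TZVP the calculation returns -51.5 kcal/mol for the methoxymethyl member and -51.1 kcal/mol for the ethyl member, 0.4 kcal/mol from each other: no lower member is named.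

Run the ethyl member's reaction forwards and the methoxymethyl member's backwards, on paper: the energy of that exchange is the ethyl member's reaction energy less the methoxymethyl member's.

The shifts from B3LYP-D3(BJ)/def2-SVP to B3LYP-D3(BJ)/def2-TZVP are +5.6 kcal/mol (the methoxymethyl member) and +4.6 kcal/mol (the ethyl member); with its sign, the difference is +1.4 kcal/mol before and +0.4 kcal/mol after the change, 1.0 kcal/mol apart.

From 491 reactions of this class 566 pairs were formed and counted: the median shift of a reaction energy is 5.3 kcal/mol in size, the median change of a difference 0.6 kcal/mol; eight in ten differences change by 1.2 kcal/mol or less; for the 448 pairs that can be ranked at B3LYP-D3(BJ)/def2-SVP, the ranking at B3LYP-D3(BJ)/def2-TZVP is the same in 390, reversed in 3 and too close to call in 55; this pair was itself counted for the class.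

For a pair of the class that was not counted, estimate the difference at B3LYP-D3(BJ)/def2-TZVP by the one at B3LYP-D3(BJ)/def2-SVP; eight times out of ten the two lie within 1.2 kcal/mol; in 390 of the 448 ranked pairs the lower member stays the same; single reaction energies are shifted at least twice as much, 5.3 kcal/mol against 0.6 kcal/mol in the median; what is measured is the change of level, not the error of either level.

This pair's own difference changes by 1.0 kcal/mol between the two settings, within the rule's 1.2 kcal/mol; at B3LYP-D3(BJ)/def2-SVP the lower reaction energy belongs to the methoxymethyl member; at B3LYP-D3(BJ)/def2-TZVP the call is too close.

How often such an estimate holds was counted on some computed cases of the class; for further cases it may hold less often.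

On the same geometries the more reliable ωB97M-V/def2-TZVP gives reaction energies of -60.5 kcal/mol for the methoxymethyl member and -60.0 kcal/mol for the ethyl member.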